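The ring of atoms where the bonds change has six members at the saddle point of `O[CH2:3][NH2:6].C[C:9](C)=[CH2:8]>>[H]/[N:6]=[CH:3]/O.C[CH:9](C)[CH3:8]`. The steps of one class all share one pattern of changing bonds between the same elements; in this step two carbon-hydrogen bonds form, a carbon-hydrogen bond breaks, a hydrogen-nitrogen bond breaks, a carbon-nitrogen single bond becomes a double bond and a carbon-carbon double bond becomes a single bond; the members are steps that start from two molecules, taken from a public data set and computed anew. In the steps of one class the same bonds change and the same ones share an atom; the members have at most 10 non-hydrogen atoms.

Now the two partners, for my own later use. `[NH2:6][CH2:3]O` is aminomethanol: C3 carries a hydroxyl group, N6 and two hydrogens, one of them H3, and N6 carries two hydrogens, one of them H6. `[CH2:8]=[C:9](C)C` is isobutene: C9 carries two methyl groups, C8 is a methylene end with two hydrogens, and the double bond joins these two carbons. Round the ring at the saddle point the atoms are C3, H3, C9, C8, H6 and N6, with N6 bonded back to C3. On the aminomethanol side, the C3-H3 bond breaks and the N6-H6 bond breaks. On the isobutene side, the H3-C9 bond forms and the H6-C8 bond forms. C3-N6 rises to a double bond, and C9-C8 drops to a single bond. New in `[H]/[N:6]=[CH:3]/O` is the carbon-nitrogen double bond: C3 now bears one hydrogen and the hydroxyl group, and N6 bears one hydrogen. New in `C[CH:9](C)[CH3:8]`, which is isobutane, is a methyl carbon at C8, and C9 now bears a hydrogen beside its two methyl groups.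

In this class two molecules meet at the saddle point; its barriers here are measured from the separated molecules, at B3LYP-D3(BJ)/def2-SVP, on that level's own geometries and harmonic frequencies, each gas ideal at 1 atm, 298.15 K. Zero-point energy, thermal enthalpy and entropy all change on the way up; the first two changes, and minus the temperature times the third, make the electronic barrier a free energy of activation. This step's barrier: 31.8 kcal/mol in electronic energy, 40.1 kcal/mol in free energy; the correction is +8.3 kcal/mol. The entropy term alone comes to +12.7 kcal/mol: at the saddle point two molecules move as one unit, and free motion has turned into vibration. Over 51 counted steps of the class: a median correction of +8.4 kcal/mol, +7.5 kcal/mol to +9.2 kcal/mol for four in five; this step's correction lies inside that range. A margin of 0.9 kcal/mol around the electronic barrier plus 8.4 kcal/mol took in at least four in five of these steps: keep it for a further step. Applied here the rule yields 40.2 kcal/mol, the calculation 40.1 kcal/mol; that leaves 0.1 kcal/mol, which is inside the margin. On the same geometries the more reliable ωB97M-V/def2-TZVP gives this step an electronic barrier of 42.0 kcal/mol.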